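`C[C:2]#[N+:1][CH2-:5].C[C:6]#[C:7]c1ccccc1>>C[C:2]1=[N:1][CH2:5][C:6](C)=[C:7]1c1ccccc1`

`C[C:2]#[N+:1][CH2-:5].COC[C:7]#[C:6]C>>COC[C:7]1=[C:6](C)[CH2:5][N:1]=[C:2]1C`

Each of the two reactions drawn here, read from left to right, is a 1,3-dipolar cycloaddition of a nitrile ylide to an alkyne.

One group separates the two reactions: on C7 of the alkyne, the phenyl member carries a phenyl ring and the methoxymethyl member a methoxymethyl group, joined through its methylene carbon. C7 is itself a reacting atom, one that gains a bond. The other alkyne carbon, C6, bears a methyl group in both members. The partner of each alkyne is the same nitrile ylide: a chain of C2, N1 and C5, with a methyl group on C2, a formal positive charge on N1 and a formal negative charge on the methylene end, C5. In each member two bonds form, C2-C7 and C5-C6, and the drawing has no bond that breaks. The triple bond C7-C6 becomes a double bond. Each product is a neutral five-membered ring of C2, N1, C5, C6 and C7, with an imine double bond at N1 and a methylene group at C5. In that ring, C2 and C6 each carry a methyl group, and C7 carries the phenyl ring in the phenyl member and the methoxymethyl group in the methoxymethyl member.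

For either member a barrier is the height above the separated molecules; the kind of energy and the level stay the same throughout: electronic energy, at B3LYP-D3(BJ)/def2-SVP; which barrier is the lower is said only for gaps over 1.0 kcal/mol; each structure is the one optimised in the gas phase, with the solvent model added by a single-point calculation.

In the gas phase the barrier is 6.7 kcal/mol for the phenyl member and 4.5 kcal/mol for the methoxymethyl member: the two lie 2.2 kcal/mol apart, and the methoxymethyl member has the lower barrier.

The phenyl member's barrier stands at 7.7 kcal/mol and the methoxymethyl member's at 6.2 kcal/mol in a conductor-like polarizable continuum model of toluene: the two lie 1.5 kcal/mol apart, and the methoxymethyl member has the lower barrier.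

Going from the gas phase to the conductor-like model of toluene, the barrier of the phenyl member moves by +1.0 kcal/mol, that of the methoxymethyl member by +1.7 kcal/mol; the gap, the methoxymethyl member's barrier less the phenyl member's, goes from -2.2 kcal/mol to -1.5 kcal/mol: a move of 0.7 kcal/mol.

Across 242 counted pairs of 245 reactions in this class, the median size of a barrier's move is 1.0 kcal/mol, that of a gap's move 0.2 kcal/mol; 0.5 kcal/mol or less is the move of eight gaps in ten; taken over the 167 pairs whose gap is called in the gas phase: the same order in the conductor-like model of toluene in 159, the other order in none, too close to call in 8; this pair is among those counted.

If a further pair of this class is in question, the gap in the gas phase stands for the gap in the conductor-like model of toluene, give or take 0.5 kcal/mol in eight cases of ten; a single barrier is another matter: its median move, 1.0 kcal/mol, is at least twice the gap's, 0.2 kcal/mol; the 0.5 kcal/mol comes from the spread of the gaps' moves and says nothing of the error of the continuum model.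

With 0.7 kcal/mol, the move of this pair's gap lies beyond the allowance of 0.5 kcal/mol; the order of the two holds, with the methoxymethyl member the lower in the gas phase as in the conductor-like model of toluene.

How often such an estimate holds was counted on some computed cases of the class; for further cases it may hold less often.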